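`C[Se@@:5]([CH2:1][C:9](c1ccc(Cl)cc1)=[CH2:6])=[O:2]`

The ring of atoms in which the bonds change has five members at the saddle point, Se5, O2, C6, C9 and C1, and it belongs to the step `C[Se@@:5]([CH2:1][C:9](c1ccc(Cl)cc1)=[CH2:6])=[O:2]>>C[Se:5][O:2][CH2:6][C:9](c1ccc(Cl)cc1)=[CH2:1]`. The molecule on the left, `[CH2:6]=[C:9]([CH2:1][Se@:5](C)=[O:2])c1ccc(Cl)cc1`, is a selenoxide, and the molecule on the right, `[CH2:1]=[C:9]([CH2:6][O:2][Se:5]C)c1ccc(Cl)cc1`, is its isomer, with selenium bound to oxygen and to a methyl group. The step drawn here, read from left to right, is a [2,3]-sigmatropic rearrangement of an allylic sulfoxide or selenoxide (the Mislow-Evans type). In the selenoxide, Se5 carries three groups: a methyl group, the oxygen O2 and the methylene carbon C1. Se5 is a stereocentre as drawn. C1 is bonded to C9, and C9 is a carbon of the alkene, with C6 as its methylene end. The third substituent on C9 is a phenyl ring with a chlorine para to the point of attachment. O2 and C6 share no bond in the selenoxide: they stand at the two ends of the chain O2, Se5, C1, C9, C6. In this step the C6-O2 bond forms and the C1-Se5 bond breaks. Those are the one new bond and the one bond lost, and the remaining changes are changes of order. C9-C1 rises to a double bond, C6-C9 drops to a single bond, and Se5-O2 drops to a single bond. In the product, C1 is the methylene end of the alkene and C6 is the carbon bearing oxygen. As for what the reacting atoms bear, C1 and C6 each carry two hydrogens. C9 is the one carbon of the three with an aryl substituent, and the chlorophenyl ring stays on C9 on both sides of the arrow. The methyl group likewise stays on Se5. Selenium ends with two neighbours, the methyl group and O2, and the stereocentre at Se5 is gone as drawn. The carbon skeleton of the product is drawn like that of the reactant: a methylene end, a central carbon with the ring, and a methylene carbon carrying the heteroatom, which has changed from selenium to oxygen. How far a bond has come means the share that it has made of its change in Wiberg bond order between the path's two ends; energies are electronic, at B3LYP-D3(BJ)/def2-SVP, in the gas phase, counted from the minimum at the reactant end of the path. 8.8 kcal/mol is the barrier, -19.5 kcal/mol the reaction energy. The saddle point in numbers: C6-O2 2.10 Å (bond order 0.34) and C1-Se5 2.46 Å (bond order 0.44). At the saddle point the two forming and breaking bonds have come 39% of their way on the mean; its class, 43 steps computed alike, has a median of 45%, with eight of ten from 39% to 48%: this step lies at the lower edge of that span, within a point of its end. Up to a reaction energy of -10.6 kcal/mol, their median, these steps make up the more downhill half, with saddle points at a median of 42%; the other half at 47%: in this class the bonds have come less far at the saddle points of the more downhill steps; this step is of the more downhill half. Beside two other classes computed alike, from the most downhill on, each with its median reaction energy and the median of how far the bonds have come at its saddle points: 298 steps of the kind a 1,3-dipolar cycloaddition of an azimine to an alkyne: -50.3 kcal/mol, 30%; this step's own class, 43 steps: -10.6 kcal/mol, 45%; 48 steps of the kind a Nazarov cyclisation: -4.2 kcal/mol, 43%. Within 6 points of the median of this step's class: there lie eight of ten or more of its steps, and so much a next step of the class has to allow for; less far the more downhill that next step is. B3LYP-D3(BJ)/def2-SVP puts this step's reaction energy too low: on the same geometries ωB97M-V/def2-TZVP gives -14.9 kcal/mol. ωB97M-V/def2-TZVP also gives this step a barrier of 16.5 kcal/mol, though it may overshoot there. At ωB97M-V/def2-TZVP the median reaction energy for this step's class would be about -2 kcal/mol in place of -10.6 kcal/mol. At ωB97M-V/def2-TZVP the median reaction energy for the Nazarov cyclisation would be about -6 kcal/mol in place of -4.2 kcal/mol.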